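`O=[S:3]1(=O)[CH2:6][CH:8]=[CH:9][C@@H:5]1c1ccoc1>>O=[S:3]=O.c1cc(/[CH:5]=[CH:9]\[CH:8]=[CH2:6])co1`

`O=[S:3]1(=O)[CH2:6][CH:8]=[CH:9][C@@H:5]1c1cccc(F)c1>>O=[S:3]=O.Fc1cccc(/[CH:5]=[CH:9]\[CH:8]=[CH2:6])c1`

The two reactions shown share their class: either one, taken from left to right as drawn, is a cheletropic loss of sulfur dioxide from a 3-sulfolene to a diene.

In both the 3-furyl member and the 3-fluorophenyl member, the left-hand side is one molecule, a five-membered ring of S3, C6, C8, C9 and C5, in which S3 carries two oxygen atoms and C8-C9 is drawn as the double bond. The right-hand side of each holds two molecules: sulfur dioxide, made up of S3 and its two oxygen atoms, and an open-chain diene with the carbon sequence C6, C8, C9, C5. Two bonds break, C6-S3 and C5-S3, and the ring is gone. C6-C8 rises to a double bond, C9-C5 rises to a double bond, and C8-C9 drops to a single bond. The one group that is changed is the group on C5: a 3-furyl group in the 3-furyl member, a 3-fluorophenyl group in the 3-fluorophenyl member. On the left-hand side it sits on C5, an atom whose bonds change and the ring neighbour of S3. On the right-hand side it sits on C5 again, now the diene's end opposite C6. Further off, within the group, the ring oxygen of the 3-furyl group lies two bonds from the attachment carbon, and the fluorine of the 3-fluorophenyl group lies three bonds from it.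

Lower means more negative or less positive, and a lower member is named only where the two differ by more than 1.0 kcal/mol; the structures of reactants and products were optimised once, at B3LYP-D3(BJ)/def2-SVP, and their harmonic frequencies come from that level too; a reaction energy is, for both members, the difference between the separate, relaxed molecules of the two sides, left-hand side subtracted from right-hand side; the four reaction energies are computed at B3LYP-D3(BJ)/def2-SVP for the gas phase; the zero-point-corrected energy of a molecule is its electronic energy together with what its harmonic vibrations hold at absolute zero.

Taken in electronic energy, the reaction energy is 5.1 kcal/mol in the 3-furyl member's case and 6.3 kcal/mol in the 3-fluorophenyl member's: a difference of 1.2 kcal/mol, and the 3-furyl member lies lower.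

In the zero-point-corrected energy, 1.9 kcal/mol is computed as the reaction energy of the 3-furyl member, 3.1 kcal/mol as that of the 3-fluorophenyl member; the difference comes to 1.2 kcal/mol, and the lower value belongs to the 3-furyl member.

The difference, the 3-fluorophenyl member's reaction energy less the 3-furyl member's, is what a formal exchange would cost or give: the 3-fluorophenyl member's reaction forwards together with the 3-furyl member's backwards.

The 3-furyl member's reaction energy shifts by -3.2 kcal/mol between electronic energy and the zero-point-corrected energy; the 3-fluorophenyl member's shifts by -3.2 kcal/mol: the difference stays at +1.2 kcal/mol, the same to the tenth.

Within the class (365 counted pairs from 285 reactions), a reaction energy shifts by 3.4 kcal/mol in the median, a difference by 0.1 kcal/mol (sizes only); eight in ten differences change by 0.3 kcal/mol at most; 269 pairs can be ranked in electronic energy, and in the zero-point-corrected energy the ranking is unchanged in 264, reversed in none and lost, as too close, in 5; this pair was itself counted.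

In the case of one more pair from this class, carry the difference in electronic energy over unchanged; eight times out of ten the difference in the zero-point-corrected energy lies within 0.3 kcal/mol of that; the ranking is kept in 264 of 269 ranked pairs; one reaction energy alone shifts by 3.4 kcal/mol in the median, at least double the 0.1 kcal/mol of a difference; the accuracy of the harmonic treatment is not what these counts test.

The rule holds exactly here: the difference is the same to the tenth at both settings; in electronic energy as in the zero-point-corrected energy, the lower reaction energy belongs to the 3-furyl member.

How often such an estimate holds was counted on some computed cases of the class; for further cases it may hold less often.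

B3LYP-D3(BJ)/def2-SVP puts the electronic reaction energies too low: on the same geometries ωB97M-V/def2-TZVP gives +15.5 kcal/mol for the 3-furyl member and +15.9 kcal/mol for the 3-fluorophenyl member.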